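Look at the two molecules as drawn before you think of any energy. The diene `F/[CH:4]=[CH:8]/[CH:7]=[CH2:6]` carries a fluorine on C4, one end of its four-carbon chain, while the other end, C6, is a plain methylene. The alkene `COC(=O)[C:5](F)=[CH2:2]` carries both a fluorine and a methyl ester group on C5, and its partner C2 is again a plain methylene. What has to happen to reach `COC(=O)[C@@:5]1(F)[C@H:4](F)[CH:8]=[CH:7][CH2:6][CH2:2]1`? C6-C2 forms and C4-C5 forms, so the two fluorine-bearing carbons become neighbours in a six-membered carbocycle. C6-C7 drops to a single bond, C8-C4 drops to a single bond and C2-C5 drops to a single bond, while C7-C8 rises to a double bond. At the transition state the reacting atoms form a ring of six atoms, the diene is s-cis, and the approach is exo.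

Now you ask: how high is the barrier? Before you answer, ask a second question: the barrier in which kind of energy? One saddle point can be quoted in several ways, and you need a convention. Here it is: barriers are counted from the separated molecules; unless something else is named they are given in electronic energy, in the gas phase, at ωB97M-V/def2-TZVP//B3LYP-D3(BJ)/def2-SVP.

Start with the bare surface, where the calculation finds a barrier of 18.7 kcal/mol in electronic energy above the separated molecules at ωB97M-V/def2-TZVP//B3LYP-D3(BJ)/def2-SVP in the gas phase. What does the vibrational ground state do to it? As computed, going from electronic energy to electronic energy with zero-point energy at B3LYP-D3(BJ)/def2-SVP in the gas phase raises the barrier, counted from the separated molecules, by 1.7 kcal/mol. The quoted value is then a barrier of 20.4 kcal/mol in electronic energy with zero-point energy above the separated molecules at ωB97M-V/def2-TZVP//B3LYP-D3(BJ)/def2-SVP in the gas phase. Next comes the thermal correction, and going from electronic energy to enthalpy at B3LYP-D3(BJ)/def2-SVP in the gas phase moves the barrier, counted from the separated molecules, by 0.9 kcal/mol, which counts as about the same. You now read a barrier of 19.6 kcal/mol in enthalpy above the separated molecules at ωB97M-V/def2-TZVP//B3LYP-D3(BJ)/def2-SVP in the gas phase.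

And the free energy? Here two molecules become one species, and going from electronic energy to free energy (harmonic, 1 atm) at B3LYP-D3(BJ)/def2-SVP in the gas phase raises the barrier, counted from the separated molecules, by 15.0 kcal/mol. The saddle point now stands at a barrier of 33.7 kcal/mol in free energy (harmonic, 1 atm) above the separated molecules at ωB97M-V/def2-TZVP//B3LYP-D3(BJ)/def2-SVP in the gas phase. Does the handling of the soft vibrations matter? With the other treatment the optimised structures yield a barrier of 34.2 kcal/mol in free energy (low modes after Grimme, 1 atm) above the separated molecules at ωB97M-V/def2-TZVP//B3LYP-D3(BJ)/def2-SVP in the gas phase.

One choice remains, the standard state. For a free energy in a liquid phase, the standard state is the convention that every dissolved species is present at unit molar concentration and not at unit pressure. With the low modes treated after Grimme, this convention leads to a barrier of 32.3 kcal/mol in free energy (low modes after Grimme, 1 M) above the separated molecules at ωB97M-V/def2-TZVP//B3LYP-D3(BJ)/def2-SVP in the gas phase. With the harmonic treatment the same saddle point is quoted as a barrier of 31.8 kcal/mol in free energy (harmonic, 1 M) above the separated molecules at ωB97M-V/def2-TZVP//B3LYP-D3(BJ)/def2-SVP in the gas phase.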